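Begin at the reactant end of the path, before any bond has started to change. Here is the reaction as drawn, with labels on the reacting atoms: `c1ccc(/[CH:1]=[CH:5]/[CH2:3][SiH3:6])cc1>>c1ccc([C@H:1]([SiH3:6])[CH:5]=[CH2:3])cc1`. As drawn, from left to right, this step is a 1,3-silyl shift of an allylsilane.

What do you have on the left side? Go along the chain atom by atom. C1 carries a phenyl ring and one hydrogen. C1 is joined by a double bond to C5, and C5 carries one hydrogen. C5 is joined by a single bond to C3, a methylene carbon with two hydrogens. C3 also bears the silyl group, and the silicon of that group is Si6, which carries three hydrogens. You therefore have a chain of three carbons, C1, C5 and C3, with the phenyl ring at one end and the silyl group at the other.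

What stands at the reacting atoms beyond that? Very little, as you can see from the drawing. C5, in the middle, bears hydrogen alone. Si6 bears hydrogens apart from its bond to carbon. The phenyl ring on C1 is the one group on the chain besides the silyl group.

Now look at the right side. Which bonds have to change? Si6 stands on C1 there, so Si6-C1 forms. C3 has lost its silicon, so Si6-C3 breaks. C3-C5 rises to a double bond, and C5-C1 drops to a single bond. Count them: one bond forms, one bond breaks, and two bonds change their order within the chain of three carbons. The silyl group has gone from one end of that chain to the other, and it is bonded to C5 on neither side of the arrow.

What do you have in the product? C1 now bears four different groups: the phenyl ring, the silyl group, one hydrogen, and the vinyl group made up of C5 and C3. C1 is a stereocentre as drawn. C3 is a terminal methylene carbon with its two hydrogens, and C5 keeps its one hydrogen. The phenyl ring, which stood on a carbon of the double bond in the reactant, now stands on a saturated carbon.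

Counted from the minimum at the reactant end of the path, the energies are electronic, at B3LYP-D3(BJ)/def2-SVP in the gas phase; how far a bond has come is measured by the share made of its change in Wiberg bond order from end to end of the path. The step has a barrier of 48.2 kcal/mol and a reaction energy of +6.4 kcal/mol. At the saddle point Si6-C1 measures 2.34 Å (bond order 0.24) and Si6-C3 measures 2.41 Å (bond order 0.21). There the two forming and breaking bonds have come 52% of their way on the mean; in its class, 45 steps computed alike, the median is 52% and eight of ten lie between 50% and 54%: this step lies inside that span. These steps split at their median reaction energy, +4.2 kcal/mol: the less uphill half has its saddle points at a median of 51%, the other half at 53%: in this class the bonds have come less far at the saddle points of the less uphill steps; this step is of the more uphill half. From class to class: of the 116 classes computed alike, the third whose median reaction energies are the most downhill (-107.7 kcal/mol to -31.9 kcal/mol) has its classes' saddle points at a median of 27%, the middle third 40%, the third at the uphill end (-6.0 kcal/mol to +37.8 kcal/mol) 51%; this step's class, at +4.2 kcal/mol, is of the last third; for related steps textbooks know this direction, the more downhill the earlier the saddle point, as the Hammond postulate. Over the steps of this step's class the bond in Si6-C1's place is the further along at the saddle point in 0 of every 100, the one in Si6-C3's place in 100; in 0 the two are level or no call can be made; in this step Si6-C3 is the further along. On a next step of this step's class allow for 2 points to either side of the class's median: eight of ten or more of its steps lie within that; less far the less uphill that next step is.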